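How does this step run, bond by bond: `C[S-:7].COC(OC)[S:9][S:3]C>>C[S:7][S:3]C.COC(OC)[S-:9]`?

Start with the bonds that have to change. S7-S3 forms and S3-S9 breaks, and both of them involve S3. As drawn, from left to right, this step is a thiol-disulfide exchange, in which a thiolate attacks one sulfur of a disulfide and the other sulfur leaves as a thiolate. This calculation treats one thiolate anion and one disulfide in a continuum model of the solvent, with no explicit solvent molecule and with no thiol or added base. Partner A is `C[S-:7]`, which bears S7, and partner B is `COC(OC)[S:9][S:3]C`, which bears S3 and S9.

Look at what sits on the reacting atoms. S7 carries a methyl group and the formal negative charge. S3 carries a methyl group as well, and S9 is bonded to a carbon that bears two methoxy groups and one hydrogen. On the product side, S7 and S3 are joined in `C[S:7][S:3]C`, and the negative charge stands on S9 in `COC([S-:9])OC`. S3 is the atom that changes its partner: it enters bonded to S9 and leaves bonded to S7.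

Three questions are open. Which pair of frontier orbitals lies closest in energy? What do the two bonds look like at the saddle point? How high is the barrier, and where does the step end?

Take the orbitals. Two pairings are possible, each from the HOMO of one partner to the LUMO of the other. The gap from the HOMO of partner A to the LUMO of partner B at B3LYP-D3(BJ)/ma-def2-SVP (with p functions on hydrogen), 4.0 eV, is smaller than the gap from the HOMO of partner B to the LUMO of partner A at B3LYP-D3(BJ)/ma-def2-SVP (with p functions on hydrogen), 7.2 eV.

Now the saddle point. The optimised structure has 2.61 Å for S7-S3 and 2.38 Å for S3-S9 at the transition state. The two ends of the path give the scale: S3-S9 measuring 2.12 Å at the reactant end of the path and S7-S3 measuring 2.10 Å at the product end of the path. Bond orders are Wiberg bond orders in the IAO basis, at B3LYP-D3(BJ)/ma-def2-SVP (with p functions on hydrogen). The saddle point carries an S7-S3 bond order of 0.39 at the transition state and an S3-S9 bond order of 0.60. On average the two forming and breaking bonds stand at 36% of their change in bond order, with a synchronicity of 0.98 at the transition state. Where between the two ends does that place the transition state? The saddle point is early.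

Energies come now. What follows is electronic energy at ωB97M-V/def2-TZVP on geometries from B3LYP-D3(BJ)/ma-def2-SVP (with p functions on hydrogen) in a conductor-like polarizable continuum model of water, with each barrier counted from the separated molecules, wherever nothing else is named; the geometries were optimised in that medium too. How high is the barrier? The calculation gives a 6.0 kcal/mol barrier at ωB97M-V/def2-TZVP//B3LYP-D3(BJ)/ma-def2-SVP (with p functions on hydrogen) in a conductor-like polarizable continuum model of water, in electronic energy, above the separated molecules.

What does each partner pay to reach its shape at the saddle point? The electronic distortion energy of partner A at B3LYP-D3(BJ)/ma-def2-SVP (with p functions on hydrogen) in a conductor-like polarizable continuum model of water, 0.2 kcal/mol, is smaller than that of partner B, 12.0 kcal/mol. Set against that cost stands an electronic interaction energy of -12.3 kcal/mol between the two distorted partners at the transition state at B3LYP-D3(BJ)/ma-def2-SVP (with p functions on hydrogen) in a conductor-like polarizable continuum model of water.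

Where does the step end? In the calculation, it closes with a -7.7 kcal/mol reaction energy at ωB97M-V/def2-TZVP//B3LYP-D3(BJ)/ma-def2-SVP (with p functions on hydrogen) in a conductor-like polarizable continuum model of water, in electronic energy, between the separate, relaxed molecules of the two sides.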